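`CC(=O)[C:3]1=[CH:13][CH2:11][CH2:6][CH:10]=[C:5]1C.[CH:7]#[CH:9]`

Two neighbouring methylene groups, C11 and C6, bear the reacting hydrogens H11 and H6 in the six-membered ring of the first molecule of `CC(=O)[C:3]1=[CH:13][CH2:11][CH2:6][CH:10]=[C:5]1C.[CH:7]#[CH:9]>>CC(=O)[c:3]1[cH:13][cH:11][cH:6][cH:10][c:5]1C.[CH2:7]=[CH2:9]`. As drawn, from left to right, this step is a transfer of two hydrogens from a cyclohexadiene to an alkyne, drawn as one step. In that ring, C11 is bonded to C13 and C6 to C10, and each of these two is a ring carbon with one hydrogen, double-bonded to a substituted ring carbon: C13 to C3, which bears an acetyl group, and C10 to C5, which bears a methyl group. A single bond joins C3 and C5 between the two ring double bonds. The second molecule is ethyne, with one hydrogen on each of C7 and C9 and no substituent on either carbon. The two hydrogens go to different carbons of the alkyne: H11-C11 breaks and H11-C7 forms, while C6-H6 breaks and H6-C9 forms, all in the same step. C7-C9 drops to a double bond. In the ring, C11-C6, C11-C13, C6-C10 and C3-C5 gain double-bond character, and C3-C13 and C10-C5 give up double-bond character. The new ring is a benzene ring, in which C11 and C6 bear one hydrogen each, and C7 and C9 each bear two hydrogens in ethene. The two barriers told here count from the separated molecules; in this class two molecules meet at the saddle point; all at B3LYP-D3(BJ)/def2-SVP, geometries and harmonic frequencies too, as ideal gases at 298.15 K and 1 atm each. The Gibbs free energy of activation is the electronic barrier plus the changes in zero-point energy and thermal enthalpy, plus the entropy term, which is minus the temperature times the change in entropy. This step shows 22.9 kcal/mol as electronic barrier and 30.1 kcal/mol in free energy, hence a correction of +7.2 kcal/mol. By itself the entropy term is +10.8 kcal/mol: two molecules that moved freely are one unit at the saddle point, and that motion is now vibration. Counted over 46 of the class's steps, the correction has a median of +7.6 kcal/mol; the middle four fifths reach from +7.1 kcal/mol to +9.1 kcal/mol; the step told here lies inside that range. A margin of 1.5 kcal/mol around the electronic barrier plus 7.6 kcal/mol took in at least four in five of these steps: keep it for a further step. Tried on this step: 22.9 kcal/mol and 7.6 kcal/mol add up to 30.5 kcal/mol; the calculation gives 30.1 kcal/mol: 0.4 kcal/mol off, inside the margin. B3LYP-D3(BJ)/def2-SVP puts this step's electronic barrier too low: on the same geometries ωB97M-V/def2-TZVP gives 34.1 kcal/mol.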